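`CN(C)[C:9]([O:7][C@H:1](C)[CH:4]=[CH2:3])=[CH2:6]`

Take the ring of reacting atoms at the saddle point, six of them in a chair: O7, C1, C4, C3, C6 and C9, in the step `CN(C)[C:9]([O:7][C@H:1](C)[CH:4]=[CH2:3])=[CH2:6]>>CN(C)[C:9](=[O:7])[CH2:6][CH2:3]/[CH:4]=[CH:1]/C`. The step drawn here, read from left to right, is a Claisen-type [3,3]-sigmatropic rearrangement of an allyl vinyl or allyl aryl ether, sulfide or amine.

So what are you looking at on the left? The reactant is an ether, and O7 joins two carbons, C9 and C1. What does C9 carry? It has no hydrogen: it bears O7, a dimethylamino group and a double bond to C6, and C6 is a methylene end. What does C1 carry? It bears O7, one hydrogen, a methyl group and C4, and these four different neighbours mark it as a stereocentre. C4 has one hydrogen and a double bond to C3, and C3 is another methylene end. Now trace the chain as drawn: C6, C9, O7, C1, C4, C3. You have a methylene end at each terminus, a dimethylamino group on the second atom and a methyl group on the fourth.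

Which bonds change? C6-C3 forms, a new carbon-carbon bond between the two methylene ends. O7-C1 breaks, and this carbon-oxygen bond is lost. Those are the one bond made and the one bond cleaved. The other four bonds of the ring change their order. C9-O7 rises to a double bond. C6-C9 drops to a single bond. C1-C4 rises to a double bond. C4-C3 drops to a single bond.

And what stands on the right? The product is an open chain again. C9 is now the carbonyl carbon of a dimethylamide group, with O7 as its oxygen. C6 and C3 are two methylene groups in a row, and C3 is bonded to C4. The double bond between C4 and C1 is drawn trans, and C1 bears the methyl group and one hydrogen. The stereocentre of the reactant is gone, as C1 is now an alkene carbon.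

How far have C6-C3 and O7-C1 come at the saddle point?

How far a bond has come means the share that it has made of its change in Wiberg bond order between the path's two ends; energies are electronic, at B3LYP-D3(BJ)/def2-SVP, in the gas phase, counted from the minimum at the reactant end of the path. The barrier comes to 17.6 kcal/mol, the reaction energy to -33.4 kcal/mol. The saddle point in numbers: C6-C3 2.43 Å (bond order 0.28) and O7-C1 1.88 Å (bond order 0.46). The 2,117 steps of its class, computed alike, have a median of 44% for how far the two forming and breaking bonds have come at the saddle point, and eight of ten lie between 37% and 54%; here it is 39% on the mean: this step lies inside that span. Halved at the median of their reaction energies, -16.3 kcal/mol, these steps show a median of 41% at the saddle points of the more downhill half and of 46% in the other half: in this class the bonds have come less far at the saddle points of the more downhill steps; this step is of the more downhill half. Three classes, computed alike and ordered by their median reaction energies, each with that median and, behind it, the median of how far the bonds have come at its saddle points: a Diels-Alder reaction with an alkyne as the dienophile, 78 steps: -54.9 kcal/mol, 29%; this step's class, 2,117 steps: -16.3 kcal/mol, 44%; a four-electron ring opening of a 1-azetine, 284 steps: -6.2 kcal/mol, 46%. Eight of ten or more of the steps of this step's class keep within 10 points of its median; allow for as much on a next step of the class; less far the more downhill that next step is.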